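How does the step `C[C@H:2]1[C:5](=[O:9])[CH2:3][CH:8]=[C:7]1Br>>C/[CH:2]=[C:7](\Br)[CH:8]=[CH2:3].[C-:5]#[O+:9]` run, and what should I look at along the way?

Let us take it slowly, and read the drawing before anything else. The left side is a single five-membered ring. C5 is the carbonyl carbon, with O9 on it, and it stands between C2 and C3. C2 bears a methyl group. Next to C2 stands C7, which bears the bromine. C3 is a plain methylene carbon, and beside it stands C8, which carries one hydrogen and is joined to C7 by the ring's double bond. So the methyl group and the bromine both sit at one end of the ring, around C2, while the C3 end carries no group at all.

Now compare the right side. The ring is gone. C5 and O9 have left as carbon monoxide, and the four carbons C2, C7, C8 and C3 remain as an open chain with two double bonds. Go through it bond by bond. C2-C5 breaks and C3-C5 breaks. C2-C7 rises to a double bond, C8-C3 rises to a double bond, and C7-C8 drops to a single bond. The carbon-oxygen bond, double on the left, is triple on the right. The methyl group stays on C2 and the bromine stays on C7.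

The step drawn here, read from left to right, is a cheletropic loss of carbon monoxide from a cyclic ketone to a diene.

What can be reasoned from these structures with no calculation at hand? The forecaster reasoned from the drawing in the following way. The forecaster assumed a single concerted stage with no intermediate. It reasoned that the two carbon-carbon bonds to C5 would have to loosen at once while the conjugation of the diene would be only partly developed. It thought the methyl group on C2 should weaken C2-C5 and that the bromine on C7 should help to spread the developing unsaturation at that end. The forecaster expected a barrier lowered somewhat by these two substituents. To the forecaster the two breaking bonds were unequal. It reasoned that stretching C2-C5 should cost less than stretching C3-C5, and it expected C2-C5 to change before C3-C5. It argued that both bonds would have to stretch before the diene could form, and it concluded that the transition state should be central.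

Now we can walk along the path. Bond orders are Wiberg bond orders in the IAO basis. Energies are given in electronic energy at B3LYP-D3(BJ)/def2-SVP in the gas phase, unless something else is named, and a barrier is counted from the minimum at the reactant end of the path.

Take the two bonds that hold C5 in the ring, and see where they stand partway up the climb. At 27% of the stretch of the path in which the bonds change the electronic energy at B3LYP-D3(BJ)/def2-SVP in the gas phase is 39.1 kcal/mol above the minimum at the reactant end of the path, with C2-C5 at 1.87 Å (bond order 0.71), C3-C5 at 1.82 Å (0.76).

Where along the path does the highest point come? The transition state lies at 51% of the stretch of the path in which the bonds change. The blind forecast that the transition state would be central holds: judged by how far the bond changes have come, the transition state is central.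

How high is that point? The calculation gives a barrier in electronic energy above the minimum at the reactant end of the path at B3LYP-D3(BJ)/def2-SVP in the gas phase that comes to 51.8 kcal/mol. Right beside it stands a barrier in electronic energy above the minimum at the reactant end of the path at ωB97M-V/def2-TZVP//B3LYP-D3(BJ)/def2-SVP in the gas phase that comes to 54.5 kcal/mol. The blind forecast of 45.0 kcal/mol for the barrier in electronic energy above the minimum at the reactant end of the path at B3LYP-D3(BJ)/def2-SVP in the gas phase came out 6.8 kcal/mol too low.

Do the two bonds to C5 change one after the other or side by side? C2-C5 reaches half of its change at 46% of the stretch of the path in which the bonds change, and C3-C5 reaches half of its change at 47% of that stretch. C2-C5 and C3-C5 are about equally far along at the transition state. The blind forecast that C2-C5 would change before C3-C5 along the path does not hold: along the path C2-C5 and C3-C5 change together.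

What of the path as a whole? The forecast that the path would run in one stage holds: along the path the bonds change in one stage.

Now cross to the far side of the transition state and look at the same two bonds once more, with the energy beside them. At 74% of the stretch of the path in which the bonds change the electronic energy at B3LYP-D3(BJ)/def2-SVP in the gas phase is 45.4 kcal/mol above the minimum at the reactant end of the path, with C2-C5 at 2.36 Å (bond order 0.16), C3-C5 at 2.40 Å (0.15).

Note that the point at 74% of that stretch is not the path's end: its energy stands 18.4 kcal/mol above the minimum at the product end of the path. The step has a reaction energy in electronic energy between the minima at the two ends of the path at B3LYP-D3(BJ)/def2-SVP in the gas phase that comes to 27.0 kcal/mol.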